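`N#CC[C:7](CC#N)=[S+:9][O-:8].C[C:2]#[C:5]C(F)(F)F`

Two bonds have to be made, C7-C2 and O8-C5, and none has to be broken outright: `N#CC[C:7](CC#N)=[S+:9][O-:8].C[C:2]#[C:5]C(F)(F)F>>C[C:2]1=[C:5](C(F)(F)F)[O:8][S:9][C:7]1(CC#N)CC#N`. As drawn, from left to right, this step is a 1,3-dipolar cycloaddition of a sulfine (a thiocarbonyl oxide) to an alkyne. Left of the arrow stand two molecules. The sulfine `N#CC[C:7](CC#N)=[S+:9][O-:8]` has a carbon, C7, double-bonded to the sulfur S9, and S9 carries the oxygen O8 on a single bond; as drawn, S9 bears a formal plus charge and O8 a formal minus charge. C7 has two identical arms, each a methylene carrying a cyano group. The alkyne `C[C:2]#[C:5]C(F)(F)F` is a chain of four carbons with its triple bond between C2 and C5; C2 bears a methyl group and C5 a trifluoromethyl group. Right of the arrow stands one molecule, `C[C:2]1=[C:5](C(F)(F)F)[O:8][S:9][C:7]1(CC#N)CC#N`, with a ring of five atoms running C2, C5, O8, S9, C7 and back to C2. C7-S9 drops to a single bond. C2-C5 is drawn as a double bond on the product side, in place of the triple bond of the alkyne. The formal charges on S9 and O8 are gone from the drawing, and S9 now has two neighbours, O8 and C7. C7 has four single bonds: to S9, to C2 and to the two methylene arms. C5 carries O8 and the trifluoromethyl group, and C2 carries C7 and the methyl group. By reaction energy is meant the difference between the separate, relaxed molecules of the two sides; electronic energies in the gas phase are used throughout; one set of geometries, optimised at B3LYP-D3(BJ)/def2-SVP, serves both levels. For this step the calculation gives a reaction energy of -50.4 kcal/mol at B3LYP/def2-SVP and of -60.7 kcal/mol at B3LYP-D3(BJ)/def2-SVP, a shift of -10.3 kcal/mol. Over 679 counted steps of this class, the shift has a median of -8.7 kcal/mol, eight of ten from -10.6 kcal/mol to -6.5 kcal/mol; this step, one of those counted, lies inside that span. For a further step of this class, the class's rule gives that step's reaction energy at B3LYP-D3(BJ)/def2-SVP as the one at B3LYP/def2-SVP less 8.7 kcal/mol, allowing 2.2 kcal/mol, that span's farthest reach from its median; what the margin covers is the shift's spread among the counted steps, not the error of either level. Worked on this step, -50.4 kcal/mol less 8.7 kcal/mol makes -59.1 kcal/mol; the calculation at B3LYP-D3(BJ)/def2-SVP has -60.7 kcal/mol; the two values lie 1.6 kcal/mol apart, inside the margin. A basis as small as def2-SVP describes oxidised sulfur poorly. This step's reaction energy is better taken from ωB97M-V/def2-TZVP, which on the same geometries gives -50.3 kcal/mol.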